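`COC(C)=[C:6]=[O:5].C[C:7](F)=[C:8]=O`

How do these two molecules join into one ring, and what happens along the path between them?

Start with the bonds that have to change. C7-C6 and C8-O5 form, and C7-C8 and C6-O5 each drop to a single bond, with every one of these atoms labelled in the reaction as drawn: `COC(C)=[C:6]=[O:5].C[C:7](F)=[C:8]=O>>CO/C(C)=[C:6]1/[O:5][C:8](=O)[C@@:7]1(C)F`.

Take the two partners one at a time. In `COC(C)=[C:6]=[O:5]`, C6 is the middle atom of a chain of two double bonds: it is double-bonded to O5 on one side and, on the other, to a carbon that carries a methoxy group and a methyl group. In `C[C:7](F)=[C:8]=O`, C8 is likewise a middle atom: it is double-bonded to C7 and to an oxygen that has no label, and C7 carries a methyl group and a fluorine atom.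

Now read the other side of the arrow. The product `CO/C(C)=[C:6]1/[O:5][C:8](=O)[C@@:7]1(C)F` has a four-membered ring. Going round that ring you meet C6, O5, C8 and C7, and then C6 again. C6 and O5 come from `COC(C)=[C:6]=[O:5]`, C7 and C8 from `C[C:7](F)=[C:8]=O`. O5 now stands between two carbons, C6 and C8. C6 stays double-bonded to the carbon with the methoxy and methyl groups, and that double bond lies outside the ring. C8 keeps its unlabelled oxygen as a carbonyl oxygen. C7 keeps its methyl group and its fluorine atom, and it now has four single bonds.

As drawn, from left to right, this step is a [2+2] cycloaddition of two ketenes to a 4-alkylidene beta-lactone (the diketene type).

Reading the structures takes us this far, and the rest we follow along the path. Bond orders are Wiberg bond orders in the IAO basis and charges are IAO charges. Carry three questions with you. Where on the path does the transition state lie? How high is it? And do C7-C6 and C8-O5 change together or one after the other?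

Energies are given in electronic energy at B3LYP-D3(BJ)/def2-SVP in the gas phase, unless something else is named, and a barrier is counted from the complex of the two partners.

Now walk along the path from the reactant end. Begin with the pair of distances C7-C6 and C8-O5, and the bond order beside each. In the calculation, at 1% of the stretch of the path in which the bonds change the electronic energy at B3LYP-D3(BJ)/def2-SVP in the gas phase is 8.0 kcal/mol above the complex of the two partners, with C7-C6 at 2.49 Å (bond order 0.08), C8-O5 at 2.70 Å (0.02).

Next we look for the highest point of the path. The transition state lies at 29% of the stretch of the path in which the bonds change. Judged by how far the bond changes have come, the transition state is early. The height of this saddle point comes out as a barrier of 14.6 kcal/mol in electronic energy above the complex of the two partners at B3LYP-D3(BJ)/def2-SVP in the gas phase. Beside it stands a barrier of 14.8 kcal/mol in electronic energy above the complex of the two partners at ωB97M-V/def2-TZVP//B3LYP-D3(BJ)/def2-SVP in the gas phase.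

Now for your third question, with the two new bonds taken one at a time. Along the path C7-C6 changes before C8-O5. C7-C6 reaches half of its change at 34% of the stretch of the path in which the bonds change, and C8-O5 reaches half of its change at 61% of that stretch. Along the path the bonds change in one stage.

Take one more look at the molecule, on the other side of the saddle point, and watch the same pair again, C7-C6 and C8-O5. At 49% of the stretch of the path in which the bonds change the electronic energy at B3LYP-D3(BJ)/def2-SVP in the gas phase is 3.3 kcal/mol above the complex of the two partners, with C7-C6 at 1.65 Å (bond order 0.77), C8-O5 at 2.12 Å (0.34).

At 49% of that stretch the path is not yet at its end: the energy there lies 47.3 kcal/mol above the minimum at the product end of the path. The step has a reaction energy of -44.0 kcal/mol in electronic energy between the minima at the two ends of the path at B3LYP-D3(BJ)/def2-SVP in the gas phase.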